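What do the drawn structures put on and next to the reacting atoms? The step as drawn is `c1(nc(nc2n(C(C)C)cnc21)N[C@H](CC)CO)NCc1cc(cc(OC[CH:8]=[CH2:4])[c:9]1)O>>O1C[C@H:8]([CH2:4])[c:9]2c1cc(O)cc2CNc1nc(N[C@H](CC)CO)nc2c1ncn2C(C)C`. In the reactant, C9 is a ring carbon with an open valence. One of its ring neighbours bears the allyloxy group, whose inner alkene carbon is C8 and whose terminal methylene is C4. The other neighbour bears the aminomethyl arm. Which bonds must change? C8-C9 forms, and C4-C8 falls to a single bond, with C4 a methylene radical carbon in the product. Read left to right, the step is a five-membered ring closure by an aryl radical onto an allyl group.

What could be argued from this alone, with no number in hand? The forecaster reasoned that the radical at C9 would be very reactive because its unpaired electron occupied an in-plane orbital with strong s character. It judged that the new sigma bond would be strong and that the step would release energy by a wide margin. An early transition state should result, with the forming bond still long. The forecaster assumed that turning the allyl group toward the radical orbital would add only a small cost. It expected the aminomethyl arm to hinder the approach only mildly.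

Each of these claims needs testing. How far apart are C8 and C9 in the transition structure? The optimised structure shows C8-C9 measuring 2.28 Å in the transition state, set against a C8-C9 distance of 1.52 Å at the end of the path. The blind forecast of 2.30 Å for C8-C9 at the saddle was 0.02 Å too long. And the alkene bond? The calculation gives C4-C8 of length 1.32 Å at the reactant end of the path, a C4-C8 distance of 1.35 Å at the saddle point and a C4-C8 distance of 1.49 Å at the product end of the path.

Only now can the height be asked for, and its terms must be fixed. The measure is gas-phase electronic energy, from the minimum on the reactant side. Behind energies and geometries stands a neural network potential, OrbMol v2. How high is the climb? The closure faces a barrier that comes to 4.9 kcal/mol. The blind forecast of 6.0 kcal/mol for the barrier lay 1.1 kcal/mol too high. One question remains: what is the balance of the whole step? Next comes a -31.5 kcal/mol reaction energy from start to end of the path. The barrier rests on one initial conformer. The potential was trained to match ωB97M-V in def2-TZVPD.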